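The reactant `O=[S:9]1(=O)[CH2:1][C:4](Cl)=[CH:5][C@H:7]1c1ccccc1` has a five-membered ring that carries a phenyl group and a chlorine atom. S9 bears two oxygen atoms and is bonded to C1, a methylene carbon, and to C7, which bears the phenyl group. C4 stands next to C1, bears the chlorine and is double-bonded to C5, and C5 is bonded to C7. The step as drawn is `O=[S:9]1(=O)[CH2:1][C:4](Cl)=[CH:5][C@H:7]1c1ccccc1>>O=[S:9]=O.Cl[C:4](=[CH2:1])/[CH:5]=[CH:7]\c1ccccc1`. As drawn, from left to right, this step is a cheletropic loss of sulfur dioxide from a 3-sulfolene to a diene. C1-S9 and C7-S9 break, C1-C4 and C5-C7 rise to double bonds, and C4-C5 drops to a single bond.

From the structures one would expect both carbon-sulfur bonds to be partly stretched at the saddle point. The forecaster reasoned that the phenyl group should delocalize the partial radical or allylic character developing at C7. It reasoned that this would ease the barrier relative to the bare ring. The forecaster thought that the chlorine on C4 would affect the saddle point only slightly. The forecaster judged the step to be uphill in electronic energy, since the loss of two carbon-sulfur bonds would be set against sulfur-oxygen double-bond character and a conjugated diene.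

How high is the climb? Throughout, energies are given in electronic energy at ωB97M-V/def2-TZVP//B3LYP-D3(BJ)/def2-SVP in the gas phase, unless something else is named, and a barrier is counted from the reactant at its lowest located minimum. The calculation finds a barrier of 34.5 kcal/mol in electronic energy above the reactant at its lowest located minimum at ωB97M-V/def2-TZVP//B3LYP-D3(BJ)/def2-SVP in the gas phase. For that height, the blind forecast of 31.0 kcal/mol for the barrier in electronic energy above the reactant at its lowest located minimum at ωB97M-V/def2-TZVP//B3LYP-D3(BJ)/def2-SVP in the gas phase came out 3.5 kcal/mol too low.

The same saddle point can be quoted in other kinds of energy. The first correction brings a barrier of 32.5 kcal/mol in electronic energy with zero-point energy above the reactant at its lowest located minimum at ωB97M-V/def2-TZVP//B3LYP-D3(BJ)/def2-SVP in the gas phase. Next comes a barrier of 32.7 kcal/mol in enthalpy above the reactant at its lowest located minimum at ωB97M-V/def2-TZVP//B3LYP-D3(BJ)/def2-SVP in the gas phase. The harmonic treatment of the vibrations then yields a barrier of 32.3 kcal/mol in free energy (harmonic, 1 atm) above the reactant at its lowest located minimum at ωB97M-V/def2-TZVP//B3LYP-D3(BJ)/def2-SVP in the gas phase. A change of standard state gives a barrier of 32.3 kcal/mol in free energy (harmonic, 1 M) above the reactant at its lowest located minimum at ωB97M-V/def2-TZVP//B3LYP-D3(BJ)/def2-SVP in the gas phase. The treatment of low modes after Grimme gives each vibration an entropy between that of a harmonic oscillator and that of a free rotor, closer to the rotor the softer the vibration, while zero-point energy and enthalpy stay harmonic. This treatment yields a barrier of 32.1 kcal/mol in free energy (low modes after Grimme, 1 atm) above the reactant at its lowest located minimum at ωB97M-V/def2-TZVP//B3LYP-D3(BJ)/def2-SVP in the gas phase. The other standard state gives a barrier of 32.1 kcal/mol in free energy (low modes after Grimme, 1 M) above the reactant at its lowest located minimum at ωB97M-V/def2-TZVP//B3LYP-D3(BJ)/def2-SVP in the gas phase.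

The level of theory is the next choice. With the saddle point and the minima on both sides kept as optimised at B3LYP-D3(BJ)/def2-SVP, the barrier in electronic energy above the reactant at its lowest located minimum in the gas phase comes to 19.0 kcal/mol at B3LYP-D3(BJ)/def2-SVP, 24.2 kcal/mol at B3LYP-D3(BJ)/def2-TZVP, 28.6 kcal/mol at ωB97X-D/def2-SVP and 34.5 kcal/mol at ωB97M-V/def2-TZVP. Seen as a shift, in electronic energy in the gas phase, the change from B3LYP-D3(BJ)/def2-SVP to B3LYP-D3(BJ)/def2-TZVP//B3LYP-D3(BJ)/def2-SVP raises the barrier, counted from the reactant at its lowest located minimum, by 5.2 kcal/mol. In the same way, in electronic energy in the gas phase, the change from B3LYP-D3(BJ)/def2-SVP to ωB97X-D/def2-SVP//B3LYP-D3(BJ)/def2-SVP raises the barrier, counted from the reactant at its lowest located minimum, by 9.5 kcal/mol.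

Solvent comes last, in four continuum settings. Going from the gas phase to a conductor-like polarizable continuum model of acetonitrile at B3LYP-D3(BJ)/def2-SVP, in electronic energy, moves the barrier, counted from the reactant at its lowest located minimum, by 0.8 kcal/mol, which counts as about the same. Going from the gas phase to the SMD (solvation model based on density) continuum model of acetonitrile at B3LYP-D3(BJ)/def2-SVP, in electronic energy, moves the barrier, counted from the reactant at its lowest located minimum, by 0.9 kcal/mol, which counts as about the same. Turning to the second solvent, going from the gas phase to a conductor-like polarizable continuum model of toluene at B3LYP-D3(BJ)/def2-SVP, in electronic energy, moves the barrier, counted from the reactant at its lowest located minimum, by 0.5 kcal/mol, which counts as about the same. Going from the gas phase to the SMD (solvation model based on density) continuum model of toluene at B3LYP-D3(BJ)/def2-SVP, in electronic energy, moves the barrier, counted from the reactant at its lowest located minimum, by 0.4 kcal/mol, which counts as about the same.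

What remains is where the step leads. The path ends with a 14.5 kcal/mol reaction energy in electronic energy between the minima at the two ends of the path at ωB97M-V/def2-TZVP//B3LYP-D3(BJ)/def2-SVP in the gas phase. A second level gives a 3.0 kcal/mol reaction energy in electronic energy between the minima at the two ends of the path at B3LYP-D3(BJ)/def2-SVP in the gas phase. The separated products give a 17.3 kcal/mol reaction energy in electronic energy between the separate, relaxed molecules of the two sides at ωB97M-V/def2-TZVP//B3LYP-D3(BJ)/def2-SVP in the gas phase. The blind forecast of 8.0 kcal/mol for the reaction energy in electronic energy between the separate, relaxed molecules of the two sides at ωB97M-V/def2-TZVP//B3LYP-D3(BJ)/def2-SVP in the gas phase came out 9.3 kcal/mol too low.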